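Start with the drawing. In `[H]/[N:3]=[C:5](\C)[C:2](N)=[C:8](C)C` and `C/[N:3]=[C:5](\C)[C:2](N)=[C:8](C)C`, N3 is doubly bonded to C5, and C5 carries a methyl group and joins C2. C2 carries an amino group and is doubly bonded to C8, and C8 carries two methyl groups. The chain ends are N3 and C8. C8-N3 forms and closes the four-membered ring of `C[C:5]1=[C:2](N)[C:8](C)(C)[NH:3]1` and `C[C:5]1=[C:2](N)[C:8](C)(C)[N:3]1C`. Along the way, C2-C8 drops to a single bond, C5-N3 drops to a single bond, and C2-C5 rises to a double bond.

The one change between the two members is the group on N3: hydrogen in one, methyl in the other. That group stands directly on an atom that takes up the new bond, and right beside its partner across the forming ring.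

From the structures one would expect two effects to compete. The forecaster expected the methyl on N3 to raise the energy of the methyl member's reactant by standing close to the methyl group on C5. That alone should shrink the barrier of the methyl member. At the transition state a methyl on N3 would be pressed against the two methyl groups on C8, while a hydrogen there would tolerate the contact. The forecaster judged this second effect to weigh more. The forecaster concluded that the hydrogen member would have the lower barrier and guessed a size for the gap.

Energies are given in electronic energy at ωB97M-V/def2-TZVP//B3LYP-D3(BJ)/def2-SVP in the gas phase, unless something else is named, and a barrier is counted from the minimum at the reactant end of the path. On the order of the two barriers, the blind forecast that the hydrogen member would have the lower barrier does not hold: the barrier in electronic energy above the minimum at the reactant end of the path at ωB97M-V/def2-TZVP//B3LYP-D3(BJ)/def2-SVP in the gas phase for the methyl member, 41.3 kcal/mol, is lower than that for the hydrogen member, 45.5 kcal/mol. The blind forecast of 2.5 kcal/mol for the gap by which the hydrogen member would lie below the other, both barriers taken in electronic energy above the minimum at the reactant end of the path at ωB97M-V/def2-TZVP//B3LYP-D3(BJ)/def2-SVP in the gas phase, came out 6.7 kcal/mol too large. For the swap on N3, the barrier in electronic energy above the minimum at the reactant end of the path at ωB97M-V/def2-TZVP//B3LYP-D3(BJ)/def2-SVP in the gas phase of the methyl member lies 4.2 kcal/mol below that of the hydrogen member.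

Now the transition state of each member, where the reacting atoms form a ring of four atoms. The next thing to ask about is the new bond at N3 and its partner C8. The bond orders are of Wiberg's kind, in the IAO basis and the charges are IAO charges, at B3LYP-D3(BJ)/def2-SVP. The two members are about the same in the C8-N3 distance and the charge on C8, all at the transition state. Now N3, the atom that carries the change: the charge on N3 at the transition state of the hydrogen member, -0.45 e, is more negative than that at the transition state of the methyl member, -0.30 e. On position along the path, the transition state is central in both members.

Where does the step end? In the calculation, the reaction energy in electronic energy between the minima at the two ends of the path at ωB97M-V/def2-TZVP//B3LYP-D3(BJ)/def2-SVP in the gas phase for the hydrogen member, 12.3 kcal/mol, is higher than that for the methyl member, 9.8 kcal/mol.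

Last, the barriers from the calculation that gave the geometries. The hydrogen member has a 44.7 kcal/mol barrier in electronic energy above the minimum at the reactant end of the path at B3LYP-D3(BJ)/def2-SVP in the gas phase for the hydrogen member. Beside it, the methyl member has a 39.5 kcal/mol barrier in electronic energy above the minimum at the reactant end of the path at B3LYP-D3(BJ)/def2-SVP in the gas phase for the methyl member.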